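Through which bond changes and over what barrier does this species close its ring: `COC(OC)[C:6]#[N+:9][CH-:8][C:3](OC)=[CH2:7]>>COC(OC)[C:6]1=[N:9][CH:8]=[C:3](OC)[CH2:7]1`?

C6-C7 is the one bond that has to form, and no bond has to break. C3-C7 drops to a single bond, C6-N9 drops from a triple to a double bond, and C8-C3 rises to a double bond. In the reactant, N9 carries the formal positive charge and C8 the formal negative one. C6 carries the dimethoxymethyl group, C3 carries a methoxy group, and C7 is the methylene end of the chain. The product holds a five-membered ring. The step drawn here, read from left to right, is a 1,5-electrocyclisation of a C-vinyl nitrile ylide.

Three matters are open: what does the transition state look like, does charge shift on the two closing atoms, and how high is the barrier? Bond orders are Wiberg bond orders in the IAO basis and charges are IAO charges, at B3LYP-D3(BJ)/def2-SVP.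

How far apart are the closing atoms at the saddle point? The optimised structures have C6-C7 at 2.43 Å at the transition state, against C6-C7 at 1.51 Å at the product end of the path. How far has the new bond come in terms of bond order? The calculation shows C6-C7 with a bond order of 0.30 at the transition state, and C6-C7 stands at 25% of its change in bond order. What of the rest of the chain? There the saddle point has C8-C3 with a bond order of 1.23, C3-C7 with a bond order of 1.50 and C8-N9 with a bond order of 1.44. Where between reactant and product does this structure lie? The transition state is early, and the path runs in one stage.

Does charge move on the closing atoms? At one end, the computed values are C6 with a charge of -0.07 e at the reactant end of the path and C6 with a charge of 0.01 e at the transition state. At the methylene end, they are C7 with a charge of -0.41 e at the reactant end of the path and C7 with a charge of -0.41 e at the transition state.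

Now the height of the climb. Unless something else is named, an energy here is an electronic energy with zero-point energy at PBE0-D3(BJ)/def2-SVP on geometries from B3LYP-D3(BJ)/def2-SVP in the gas phase and a barrier is counted from the reactant at its lowest located minimum. The calculation arrives at a 12.2 kcal/mol barrier in electronic energy with zero-point energy above the reactant at its lowest located minimum at PBE0-D3(BJ)/def2-SVP//B3LYP-D3(BJ)/def2-SVP in the gas phase. What does a continuum of acetonitrile do to this figure? Going from the gas phase to the SMD (solvation model based on density) continuum model of acetonitrile at B3LYP-D3(BJ)/def2-SVP, in electronic energy, moves the barrier, counted from the reactant at its lowest located minimum, by 0.0 kcal/mol: the two values count as about the same. Where does the step end? The ring closure ends with a reaction energy of -46.1 kcal/mol in electronic energy with zero-point energy between the reactant and the product, each at its lowest located minimum at PBE0-D3(BJ)/def2-SVP//B3LYP-D3(BJ)/def2-SVP in the gas phase.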